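`CCC[C:3](=[CH2:1])[N-:8][N+:5]#[C:9]c1ccccc1>>CCC[C:3]1=[N:8][N:5]=[C:9](c2ccccc2)[CH2:1]1`

`FC(F)[C:3](=[CH2:1])[N-:8][N+:5]#[C:9]c1ccccc1>>FC(F)[C:3]1=[N:8][N:5]=[C:9](c2ccccc2)[CH2:1]1`

The two reactions shown share their class: either one, taken from left to right as drawn, is a 1,5-electrocyclisation of an N-vinyl nitrile imine.

One swap separates the two: the propyl member has a propyl group on C3 where the difluoromethyl member has a difluoromethyl group. Left-hand side, in both: an open chain, with a terminal methylene carbon C1 double-bonded to C3, then C3 joined to N8, N8 to N5, and N5 triple-bonded to C9, which carries the phenyl ring. N8 has the formal negative charge, N5 the formal positive one. Right-hand side, in both: a neutral five-membered ring of C3, N8, N5, C9 and C1, with C1 a ring methylene between C3 and C9. New on the right is the C9-C1 bond, which closes the ring. N8-C3 rises to a double bond. C3-C1 drops to a single bond, and the triple bond C9-N5 drops to a double bond. No link between two atoms is lost outright. Note to self on the group: it sits directly on C3, an atom whose bonds change, on each side. On the left, C3 is the inner carbon of the double bond to C1, joined to N8. On the right, it is the ring carbon double-bonded to N8.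

Reaction energies are ranked with their signs, the more negative being the lower, and not ranked at 1.0 kcal/mol or less apart; the level B3LYP-D3(BJ)/def2-SVP and electronic energy are common to the four reaction energies; either member's reaction energy is a difference between the reactant and the product, each at its lowest located minimum: right-hand side less left-hand side; reactants and products keep their gas-phase structures, and the solvent model is applied to these in a single-point calculation.

The propyl member has a reaction energy of -40.0 kcal/mol in the gas phase, the difluoromethyl member one of -38.7 kcal/mol; the two differ by 1.3 kcal/mol, with the propyl member the lower.

In a conductor-like polarizable continuum model of acetonitrile the propyl member shows a reaction energy of -44.0 kcal/mol, the difluoromethyl member one of -41.7 kcal/mol: the propyl member is lower in reaction energy by 2.3 kcal/mol.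

The difference, the difluoromethyl member's reaction energy less the propyl member's, is what a formal exchange would cost or give: the difluoromethyl member's reaction forwards together with the propyl member's backwards.

The shifts from the gas phase to the conductor-like model of acetonitrile are -4.0 kcal/mol (the propyl member) and -3.0 kcal/mol (the difluoromethyl member); the difference between the two changes by 1.0 kcal/mol, from +1.3 kcal/mol to +2.3 kcal/mol.

The count for this class covers 86 pairs built from 59 reactions: the median sizes are 3.5 kcal/mol for the shift of a reaction energy and 0.5 kcal/mol for the change of a difference; in eight pairs out of ten the change stays at 1.0 kcal/mol or less; ranking is possible in the gas phase for 54 pairs: in the conductor-like model of acetonitrile the ranking comes out the same in 44, opposite in none, too close to call in 10; this pair is one of the pairs counted for the class.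

Looking ahead to the next pair of this class, no correction is applied: the difference in the gas phase is taken over in the conductor-like model of acetonitrile, and eight times out of ten that misses by 1.0 kcal/mol or less; in 44 of the 54 ranked pairs the lower member stays the same; single reaction energies are shifted at least twice as much, 3.5 kcal/mol against 0.5 kcal/mol in the median; the 1.0 kcal/mol reflects how the differences scatter, not how accurate the continuum model is.

The rule, applied to this pair, misses by 1.0 kcal/mol, within the 1.0 kcal/mol allowed; and the propyl member keeps the lower reaction energy from the gas phase to the conductor-like model of acetonitrile.

How often such an estimate holds was counted on some computed cases of the class; for further cases it may hold less often.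

B3LYP-D3(BJ)/def2-SVP puts the gas-phase reaction energies too high: on the same geometries ωB97M-V/def2-TZVP gives -51.0 kcal/mol for the propyl member and -50.5 kcal/mol for the difluoromethyl member.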